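`COC(=O)[C:4](C#N)=[N+:1]=[N-:5].COC(=O)O[CH:7]=[CH2:2]`

The ring of atoms in which the bonds change has five members, C4, N1, N5, C2 and C7, three from one molecule and two from the other: `COC(=O)[C:4](C#N)=[N+:1]=[N-:5].COC(=O)O[CH:7]=[CH2:2]>>COC(=O)O[C@H:7]1[C@@:4](C#N)(C(=O)OC)[N:1]=[N:5][CH2:2]1`. The three-atom piece belongs to a diazo compound. C4 is its carbon, N1 is the middle nitrogen with the formal plus charge, and N5 is the end nitrogen with the formal minus charge. C4 has no hydrogen and carries a cyano group and a methyl ester group. The two-atom piece is the double bond of methyl vinyl carbonate. C2 is its methylene end, and C7 carries one hydrogen and the oxygen of the methyl carbonate group. Two bonds form, C4-C7 and N5-C2, and they join the two molecules at both ends. In the same step C4-N1 drops to a single bond and C7-C2 drops to a single bond. The transition state is s-trans: the carbonyl group on C4 that takes no part in the reaction has its oxygen on the side of its bond to C4 away from the double bond C4-N1. The product is a new ring of five atoms with a double bond between N1 and N5, and C4 and C7 are now stereocentres as drawn. For this reaction's class there is a card (a summary in numbers, counted over reactions of one class), made from 30 reactions that we computed ourselves; as drawn, each is a 1,3-dipolar cycloaddition of a diazo compound to an alkene; they all pair a diazo compound with 1,1-dicyanoethene, N-allylmaleimide, or a monosubstituted or 1,1-disubstituted alkene; where a reaction has more than one path, the card counts the one that bonds the substituted carbon of the alkene to the carbon end of the dipole. Electronic energies throughout, at ωB97M-V/def2-TZVP//B3LYP-D3(BJ)/def2-SVP in the gas phase; barriers are measured from the separated molecules. The card's median barrier is 14.1 kcal/mol, and eight of ten of its barriers lie between 9.1 kcal/mol and 20.5 kcal/mol. With each member left out in turn, the median of the others misses its barrier by 3.9 kcal/mol on the mean and comes within two kcal/mol for 30% of them. Without this reaction in the count the card's median, its estimate, is 14.0 kcal/mol. Calculated, this reaction's barrier is 20.9 kcal/mol. Against the card's middle eight tenths this barrier lies over the span's upper end. At 6.9 kcal/mol too low, the estimate's miss is larger than the card's mean error of 3.9 kcal/mol. At the saddle point, C4-C7 spans 2.26 Å to 2.42 Å over the card's middle eight tenths, is estimated at 2.33 Å and calculated at 2.28 Å; N5-C2 spans 1.92 Å to 2.17 Å over the card's middle eight tenths, is estimated at 2.10 Å and calculated at 2.02 Å.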